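In `C[C@@H:8]1[CH2:2][C:6]([N+](=O)[O-])=[N:1]1>>C/[CH:8]=[N:1]/[C:6]([N+](=O)[O-])=[CH2:2]`, the nitro group sits on C6, which also carries the double bond to N1, and the methyl group sits on C8, which is bonded to N1 on the other side of the ring. C2 is a methylene carbon lying between C6 and C8. The ring as drawn has four atoms.

As drawn, from left to right, this step is a four-electron ring opening of a 1-azetine.

What has to change? C2-C8 breaks. C2-C6 rises to a double bond, N1-C8 rises to a double bond, and C6-N1 drops to a single bond. The methyl and nitro groups stay on their carbons: in the product the nitro group stands on C6, now part of a terminal alkene with C2, and the methyl group stands on C8, now part of an imine with N1.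

That leaves a few things a bench chemist wants to know. How far has the ring bond stretched at the top of the path? Do the two new double bonds build at the same pace as the ring bond goes? Does charge pile up on either carbon of the breaking bond? How high is the climb, and where does the step end?

The charges are IAO charges and the bond orders are of Wiberg's kind, in the IAO basis, at B3LYP-D3(BJ)/def2-SVP. The bond that has to go starts with C2-C8 at 1.57 Å at the reactant end of the path. The saddle point has C2-C8 at 2.12 Å at the transition state, and the optimised structure shows C2-C8 with a bond order of 0.56. C2-C8 has covered 45% of the way to its product bond order. The three other bonds at that point show C2-C6 with a bond order of 1.31, N1-C8 with a bond order of 1.30 and C6-N1 with a bond order of 1.56. This is a central transition state, and along the path the bonds change in one stage.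

Now the two carbons of the breaking bond. On the methylene side, the calculation has a charge of -0.29 e on C2 at the reactant end of the path, against a charge of -0.35 e on C2 at the transition state. On the side of the methyl group, it has a charge of 0.04 e on C8 at the reactant end of the path, against a charge of 0.08 e on C8 at the transition state.

Next comes the price of getting there. Unless something else is named, an energy here is an electronic energy at B3LYP-D3(BJ)/def2-TZVP on geometries from B3LYP-D3(BJ)/def2-SVP in the gas phase, and a barrier is counted from the minimum at the reactant end of the path. The barrier in electronic energy above the minimum at the reactant end of the path in the gas phase, always with the saddle point and the minima on both sides as optimised at B3LYP-D3(BJ)/def2-SVP, comes to 30.4 kcal/mol at B3LYP-D3(BJ)/def2-SVP, 33.3 kcal/mol at M06-2X/6-311+G(d,p), 33.0 kcal/mol at M06-2X/def2-TZVP, 33.3 kcal/mol at PBE0-D3(BJ)/def2-SVP and 29.0 kcal/mol at B3LYP-D3(BJ)/def2-TZVP.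

Does a solvent model change the picture? Going from the gas phase to the SMD (solvation model based on density) continuum model of acetonitrile at B3LYP-D3(BJ)/def2-SVP, in electronic energy, moves the barrier, counted from the reactant at its lowest located minimum, by 0.3 kcal/mol, which counts as about the same. Going from the gas phase to the SMD (solvation model based on density) continuum model of toluene at B3LYP-D3(BJ)/def2-SVP, in electronic energy, moves the barrier, counted from the reactant at its lowest located minimum, by 0.6 kcal/mol, which counts as about the same.

As for where the open product lands, the calculation closes the step with a reaction energy in electronic energy between the minima at the two ends of the path at B3LYP-D3(BJ)/def2-TZVP//B3LYP-D3(BJ)/def2-SVP in the gas phase that comes to -10.8 kcal/mol.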